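`C=C/C=C/[c:5]1o[cH:4][cH:7][cH:2]1.N#C/[CH:9]=[CH:3]/C#N`

Look at the ring of atoms in which the bonds change: C5, C2, C7 and C4 of the furan, then C3 and C9 of the alkene. At the saddle point these reacting atoms form a ring of six. The whole step is `C=C/C=C/[c:5]1o[cH:4][cH:7][cH:2]1.N#C/[CH:9]=[CH:3]/C#N>>C=C/C=C/[C@@:5]12O[C@@H:4]([CH:7]=[CH:2]1)[C@H:3](C#N)[C@H:9]2C#N`.

Who brings what? The furan `C=C/C=C/[c:5]1o[cH:4][cH:7][cH:2]1` carries a butadienyl chain on C5, while C4 bears a hydrogen. The alkene `N#C/[CH:9]=[CH:3]/C#N` has a cyano group on C9 and a cyano group on C3. Read the product `C=C/C=C/[C@@:5]12O[C@@H:4]([CH:7]=[CH:2]1)[C@H:3](C#N)[C@H:9]2C#N` and you see what must happen. C5-C9 forms and C4-C3 forms. C2-C7 rises to a double bond. C5-C2 drops to a single bond, C7-C4 drops to a single bond, and C9-C3 drops to a single bond. The oxygen stays bonded to C5 and C4 and becomes a bridge in the product.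

Where do the geometries come from? The saddle point and the minima on both sides were optimised at B3LYP-D3(BJ)/def2-SVP, and every other level named below is a single point on those structures. You need a convention for the energies: barriers are counted from the separated molecules; unless something else is named they are given in electronic energy, in the gas phase, at B3LYP-D3(BJ)/def2-SVP.

Now the open questions. How high is the barrier, and what happens to the number when you exchange the level?

Take the shifts one level after another. Going to the Minnesota level, in electronic energy in the gas phase, the change from B3LYP-D3(BJ)/def2-SVP to M06-2X/6-311+G(d,p)//B3LYP-D3(BJ)/def2-SVP moves the barrier, counted from the separated molecules, by 0.3 kcal/mol, which counts as about the same. For the next one, in electronic energy in the gas phase, the change from B3LYP-D3(BJ)/def2-SVP to PBE0-D3(BJ)/def2-TZVP//B3LYP-D3(BJ)/def2-SVP lowers the barrier, counted from the separated molecules, by 2.4 kcal/mol. And for the range-separated level, in electronic energy in the gas phase, the change from B3LYP-D3(BJ)/def2-SVP to ωB97X-D/def2-SVP//B3LYP-D3(BJ)/def2-SVP moves the barrier, counted from the separated molecules, by 0.5 kcal/mol, which counts as about the same.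

What are the barriers themselves? In the same order of levels, with the saddle point and the minima on both sides kept as optimised at B3LYP-D3(BJ)/def2-SVP, the barrier in electronic energy above the separated molecules in the gas phase comes to 14.3 kcal/mol at B3LYP-D3(BJ)/def2-SVP, 13.9 kcal/mol at M06-2X/6-311+G(d,p), 11.9 kcal/mol at PBE0-D3(BJ)/def2-TZVP and 14.8 kcal/mol at ωB97X-D/def2-SVP.

And what does the step give back? At the geometry's own level the calculation finds a reaction energy of -2.2 kcal/mol in electronic energy between the separate, relaxed molecules of the two sides at B3LYP-D3(BJ)/def2-SVP in the gas phase. The next single point yields a reaction energy of -9.7 kcal/mol in electronic energy between the separate, relaxed molecules of the two sides at M06-2X/6-311+G(d,p)//B3LYP-D3(BJ)/def2-SVP in the gas phase. Then comes a reaction energy of -9.1 kcal/mol in electronic energy between the separate, relaxed molecules of the two sides at PBE0-D3(BJ)/def2-TZVP//B3LYP-D3(BJ)/def2-SVP in the gas phase. The remaining level has a reaction energy of -10.8 kcal/mol in electronic energy between the separate, relaxed molecules of the two sides at ωB97X-D/def2-SVP//B3LYP-D3(BJ)/def2-SVP in the gas phase.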